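`COC(OC)[C@H]1C[C@@H:4]2[C:6](=O)[O:7][C@H:8]1[CH:1]=[CH:9]2`

Start with the bonds that have to go: C4-C6 and C8-O7 must both break. Here is the reaction as drawn, with those atoms labelled: `COC(OC)[C@H]1C[C@@H:4]2[C:6](=O)[O:7][C@H:8]1[CH:1]=[CH:9]2>>O=[C:6]=[O:7].COC(OC)[C@H]1C[CH:4]=[CH:9][CH:1]=[CH:8]1`. As drawn, from left to right, this step is a retro-Diels-Alder loss of carbon dioxide from the bicyclic adduct of a 2-pyrone and an alkene.

Read the reactant with me. C4 and C8 are the bridgeheads of a bicycle, and three bridges run between them. One bridge is the lactone, with C6 as its carbonyl carbon and O7 as its ring oxygen. A second is the alkene, C1 and C9, with C9 on C4 and C1 on C8. The third holds a methylene group on C4 and, on C8, the ring carbon that carries the dimethoxymethyl group. Nothing changes at that group in the drawing.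

Now read across the arrow. C4-C9 rises to a double bond, and so does C1-C8. C9-C1 drops to a single bond. O7-C6 rises to a double bond, and C6 leaves with O7 and its carbonyl oxygen as carbon dioxide. The carbocycle left behind has six members and two double bonds.

You need two conventions before you can follow the path. What follows is electronic energy at B3LYP-D3(BJ)/def2-SVP in the gas phase wherever nothing else is named, with each barrier counted from the minimum at the reactant end of the path. For the bonds, by bond order is meant the Wiberg bond order in the IAO basis.

Keep your eyes on C4-C6 and C8-O7: 4% into the stretch of the path in which the bonds change, the electronic energy at B3LYP-D3(BJ)/def2-SVP in the gas phase stands at 10.1 kcal/mol above the minimum at the reactant end of the path; C4-C6 is 1.53 Å long (bond order 0.92), C8-O7 is 1.65 Å long (0.80).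

Do C4-C6 and C8-O7 break together, or one after the other? Along the path C8-O7 changes before C4-C6. C8-O7 is half changed at 38% of the stretch of the path in which the bonds change, and C4-C6 is half changed at 60% of that stretch.

Where does the transition state lie? The transition state comes at 52% of that stretch. There, read C4-C6 and C8-O7 once more: 52% into the stretch of the path in which the bonds change, the electronic energy at B3LYP-D3(BJ)/def2-SVP in the gas phase stands at 31.7 kcal/mol above the minimum at the reactant end of the path; C4-C6 is 1.78 Å long (bond order 0.59), C8-O7 is 2.20 Å long (0.26).

How far have these two bonds changed by then? The two breaking bonds have made 54% of their change in bond order at the transition state, on average: by that measure (under 40% early, over 60% late) it is central; where it lies on the way, in per cent of the stretch, is another measure.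

And how high is the barrier? The calculation gives a 31.7 kcal/mol barrier in electronic energy above the minimum at the reactant end of the path at B3LYP-D3(BJ)/def2-SVP in the gas phase. Right beside it stands a 38.6 kcal/mol barrier in electronic energy above the minimum at the reactant end of the path at ωB97M-V/def2-TZVP//B3LYP-D3(BJ)/def2-SVP in the gas phase.

At 52% of the stretch of the path in which the bonds change the path is not yet at its end: the energy there lies 39.2 kcal/mol above the minimum at the product end of the path. The calculation finds a reaction energy of -7.5 kcal/mol in electronic energy between the minima at the two ends of the path at B3LYP-D3(BJ)/def2-SVP in the gas phase.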